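On seeing `c1cc(OCc2ccsc2Cl)c([C:8](n2ccnc2)=[CH2:1])cc1Cl.[CH2:3][N:4](C)C>>c1cc(c(cc1Cl)[C:8]([CH2:1][CH2:3][N:4](C)C)n1cncc1)OCc1c(scc1)Cl`, the thought goes at once to the attacking radical. The step is an addition of a carbon radical to the methylene carbon of a vinyl arene. Two things have to be known here: how long C1-C3 is at the saddle point, and how high the barrier stands.

The forecaster reasoned that the dimethylaminomethyl radical was nucleophilic but fairly unreactive, stabilised by the lone pair on N4. It expected attack at C1 to put the new spin on C8, where the aryl ring and the imidazole ring could delocalise it. What should that imply for the forming bond? The forecaster argued that a new carbon-carbon bond gained at the cost of a pi bond would make the step strongly exothermic, even with the stabilisation of the radical lost. Such an addition should have an early transition state with the forming bond long. The forecaster judged that the stabilised radical would give a slightly later transition state than a simple alkyl radical would.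

And what should set the barrier? Simple alkyl radicals should add easily to styrene-like alkenes, and the amino stabilisation should add a little to the climb. The forecaster thought that polar effects would lower the barrier modestly. The forecaster assumed that part of the attraction between the radical and the large aromatic substrate would be lost at the saddle point, and it reasoned that this would add to the barrier.

Now the geometry, beginning with the new bond. The transition state has a C1-C3 length of 2.29 Å at the transition state. The forecast of 2.33 Å for C1-C3 turned out 0.04 Å too long. The product has C1-C3 measuring 1.56 Å in the path's last minimum.

What of the carbon-carbon bond under attack? As drawn, C1-C8 is a double bond in the reactant and a single bond in the product. The reactant shows a C1-C8 distance of 1.33 Å at the start of the path, the transition state a C1-C8 distance of 1.36 Å in the transition state and the product a C1-C8 distance of 1.50 Å in the path's last minimum.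

Does the radical's own N4-C3 bond respond as well? Its values are an N4-C3 distance of 1.37 Å at the path's reactant end, an N4-C3 distance of 1.37 Å at the saddle and an N4-C3 distance of 1.44 Å at the path's product end.

That leaves the energies, and what they rest on needs saying. Energies and structures are those of the neural network potential OrbMol v2. Counting starts at the complex of both partners, with gas-phase electronic energy.

How much does the step release overall? The computation shows a reaction energy that comes to -18.4 kcal/mol from start to end of the path.

And the climb itself? The transition state stands at a barrier of 5.0 kcal/mol. The blind forecast of 8.0 kcal/mol for the barrier ended up 3.0 kcal/mol too high. A single arrangement and conformer of the partners was followed, and a lower one is not ruled out. The potential imitates ωB97M-V in def2-TZVPD.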